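In `Fc1c(F)c(F)c([SiH2:9][CH2:1][C:8]#[N:3])c(F)c1F`, the silicon atom Si9 carries two hydrogens and a phenyl ring bearing five fluorine atoms, and its remaining bond goes to the methylene carbon C1. C1 also carries the cyano group, made up of C8 and N3. The step as drawn is `Fc1c(F)c(F)c([SiH2:9][CH2:1][C:8]#[N:3])c(F)c1F>>Fc1c(F)c(F)c([SiH2:9][N:3]=[C:8]=[CH2:1])c(F)c1F`. The step drawn here, read from left to right, is a 1,3 shift of silicon from carbon to nitrogen in alpha-silyl nitriles. In the drawing, Si9-N3 forms and Si9-C1 breaks. C1-C8 rises to a double bond, and C8-N3 is triple on the left and double on the right.

From these structures one would expect no free fragment at any stage. The forecaster pictured a single transition state in which Si9 would bridge C1 and N3. The path should then run in one stage, with no intermediate. The forecaster argued that the fluorinated ring would make silicon more electrophilic. Si9-N3 should therefore develop before Si9-C1 lengthens. The forecaster judged the cyano nitrogen to be a modest nucleophile and the silicon-carbon bond to be fairly strong. The fluorinated ring should trim the barrier somewhat. The forecaster inferred a value for the barrier from these points. The forecaster expected the product to lie close to the reactant in energy, perhaps a little above it. The transition state should then lie midway along the path.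

Turning to the calculation, unless something else is named, an energy here is an electronic energy at B3LYP-D3(BJ)/def2-SVP in the gas phase and a barrier is counted from the minimum at the reactant end of the path. Throughout, the bond orders are of Wiberg's kind, in the IAO basis. For Si9 and its partners N3 and C1, the point at 25% of the stretch of the path in which the bonds change has an electronic energy at B3LYP-D3(BJ)/def2-SVP in the gas phase of 33.2 kcal/mol above the minimum at the reactant end of the path, with 2.50 Å for Si9-N3 (bond order 0.07), 2.03 Å for Si9-C1 (0.68).

Where does the transition state lie? The transition state comes at 55% of the stretch of the path in which the bonds change. How far have Si9-N3 and Si9-C1 come there? The point at 55% of the stretch of the path in which the bonds change has an electronic energy at B3LYP-D3(BJ)/def2-SVP in the gas phase of 55.2 kcal/mol above the minimum at the reactant end of the path, with 2.13 Å for Si9-N3 (bond order 0.29), 2.45 Å for Si9-C1 (0.25). At the transition state, Si9-N3 is less advanced than Si9-C1. The blind forecast that the transition state would be central holds: judged by how far the bond changes have come at the transition state, 53% on average (under 40% early, over 60% late), the transition state is central; the per cent of the stretch says where it lies on the way, which is another measure.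

How high is the barrier? The calculation gives a barrier of 52.3 kcal/mol at ωB97M-V/def2-TZVP//B3LYP-D3(BJ)/def2-SVP in the gas phase, in electronic energy, above the minimum at the reactant end of the path. Next to it stands a barrier of 55.2 kcal/mol at B3LYP-D3(BJ)/def2-SVP in the gas phase, in electronic energy, above the minimum at the reactant end of the path. The blind forecast of 32.0 kcal/mol for the barrier in electronic energy above the minimum at the reactant end of the path at B3LYP-D3(BJ)/def2-SVP in the gas phase came out 23.2 kcal/mol too low.

Now the two silicon bonds. Si9-C1 reaches half of its change at 43% of the stretch of the path in which the bonds change. Si9-N3 reaches half of its change at 64% of that stretch. The blind forecast that Si9-N3 would change before Si9-C1 along the path has the numbers leaning against it: they put Si9-C1 ahead, though not by enough on every measure for a firm call. The forecast that the path would run in one stage holds: along the path the bonds change in one stage.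

Beyond the transition state, for Si9, N3 and C1, the point at 98% of the stretch of the path in which the bonds change has an electronic energy at B3LYP-D3(BJ)/def2-SVP in the gas phase of 26.8 kcal/mol above the minimum at the reactant end of the path, with 1.82 Å for Si9-N3 (bond order 0.75), 3.12 Å for Si9-C1 (0.04). The point at 98% of that stretch is not the path's end: its energy stands 19.3 kcal/mol above the minimum at the product end of the path. The step has a 7.5 kcal/mol reaction energy at B3LYP-D3(BJ)/def2-SVP in the gas phase, in electronic energy, between the minima at the two ends of the path. At this level the product lies further above the reactant than the forecaster expected.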